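Let us begin with what the forecaster has in front of it: the drawn structures, the list of bonds that change, the level and the medium. What it lacks is every number from the calculation. So we put the same drawing on the board, and we read it slowly: `C[C@@H:6]1[C:5](c2cccc(C(F)(F)F)c2)=[CH:9][CH2:8][S:3]1(=O)=O>>C/[CH:6]=[C:5](\c1cccc(C(F)(F)F)c1)[CH:9]=[CH2:8].O=[S:3]=O`.

The step drawn here, read from left to right, is a cheletropic loss of sulfur dioxide from a 3-sulfolene to a diene.

Look at the left side. The ring there has five atoms. S3 carries two oxygens and is bonded to C6 and to C8. C6 bears a methyl group, and C5 bears an aryl ring with a trifluoromethyl group on it. C5 and C9 share the double bond of the ring. Now the right side: we have the diene `[CH2:8]=[CH:9]/[C:5](=[CH:6]/C)c1cccc(C(F)(F)F)c1` and the small molecule `O=[S:3]=O`. The chain of the diene runs C6, C5, C9, C8, and C8 is now a methylene end. So C6-S3 and C8-S3 break, C6-C5 and C9-C8 rise to double bonds, and C5-C9 drops to a single bond.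

What would someone make of this with only the drawing? The forecaster reasoned that the conjugated diene and the small gas molecule would supply the driving force. It expected both carbon-sulfur bonds to need considerable stretching before the new pi system appeared. The forecaster thought the methyl group on C6 would weaken C6-S3. It expected C6-S3 to be the longer of the two stretched bonds at the transition state. The aryl group should add a slight stabilisation of the forming pi system, and the trifluoromethyl group should have minimal influence on the breaking carbons. The forecaster concluded that the barrier should sit a little below that of the unsubstituted parent. The forecaster pictured a central transition state between the ring and the separated fragments.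

Now we turn to the calculation, and we take the height of the climb to begin with. Barriers are counted from the reactant at its lowest located minimum; unless something else is named they are given in electronic energy, in the gas phase, at ωB97M-V/def2-TZVP//B3LYP-D3(BJ)/def2-SVP. In the calculation, with the saddle point and the minima on both sides kept as optimised at B3LYP-D3(BJ)/def2-SVP, the barrier in electronic energy above the reactant at its lowest located minimum in the gas phase comes to 19.5 kcal/mol at B3LYP-D3(BJ)/def2-SVP, 27.4 kcal/mol at M06-2X/6-311+G(d,p), 31.5 kcal/mol at PBE0-D3(BJ)/def2-TZVP, 28.4 kcal/mol at ωB97X-D/6-311+G(d,p) and 32.5 kcal/mol at ωB97M-V/def2-TZVP. The blind forecast of 29.0 kcal/mol for the barrier in electronic energy above the reactant at its lowest located minimum at ωB97M-V/def2-TZVP//B3LYP-D3(BJ)/def2-SVP in the gas phase was 3.5 kcal/mol too low.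

For the step as a whole we have a 17.8 kcal/mol reaction energy in electronic energy between the separate, relaxed molecules of the two sides at ωB97M-V/def2-TZVP//B3LYP-D3(BJ)/def2-SVP in the gas phase.

What does a surrounding medium do to the climb? Going from the gas phase to a conductor-like polarizable continuum model of toluene at B3LYP-D3(BJ)/def2-SVP, in electronic energy, raises the barrier, counted from the reactant at its lowest located minimum, by 1.1 kcal/mol. Going from the gas phase to a conductor-like polarizable continuum model of acetonitrile at B3LYP-D3(BJ)/def2-SVP, in electronic energy, raises the barrier, counted from the reactant at its lowest located minimum, by 1.9 kcal/mol. Going from the gas phase to the SMD (solvation model based on density) continuum model of acetonitrile at B3LYP-D3(BJ)/def2-SVP, in electronic energy, raises the barrier, counted from the reactant at its lowest located minimum, by 2.0 kcal/mol.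

Let us go back to the drawing and take the breaking bonds one at a time. The ring starts with a C6-S3 distance of 1.86 Å at the reactant end of the path. The optimised saddle point has a C6-S3 distance of 2.21 Å at the transition state. The forecast of 2.45 Å for C6-S3 was 0.24 Å too long.

On the other side of sulfur, the ring has a C8-S3 distance of 1.84 Å at the reactant end of the path. The saddle point has a C8-S3 distance of 2.38 Å at the transition state. The forecast of 2.30 Å for C8-S3 was 0.08 Å too short, which counts as a hit. But the guess that C6-S3 would be the longer of the two stretched bonds does not hold: C8-S3 is the longer.

Lengths alone leave us asking about the electrons, so we write up a second column on the board. Bond orders are Wiberg bond orders in the IAO basis and charges are IAO charges, at B3LYP-D3(BJ)/def2-SVP. At the saddle point the two bonds to sulfur stand at C6-S3 with a bond order of 0.40 at the transition state and C8-S3 with a bond order of 0.31. Along the carbon chain we read C6-C5 with a bond order of 1.28, C9-C8 with a bond order of 1.41 and C5-C9 with a bond order of 1.46. Sulfur itself goes from S3 with a charge of 1.90 e at the reactant end of the path to S3 with a charge of 1.52 e at the transition state.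

How far along is this structure, then? C6-S3 has covered 48% of the way to its product bond order. C8-S3 has covered 59% of the way to its product bond order. The two breaking bonds have made 54% of their change in bond order on average. The path runs in one stage. The blind forecast that the transition state would be central holds: this is a central transition state.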